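Bonds to make and break, read off `c1ccc(C[C:2](=[O:8])[N-:4][N+:7]#[C:3]c2ccccc2)cc1>>c1ccc(C[c:2]2[o:8][c:3](-c3ccccc3)[n:7][n:4]2)cc1`: C3-O8 is the new bond, and no bond is drawn as broken outright. As drawn, from left to right, this step is a ring closure of an N-acyl nitrile imine to a 1,3,4-oxadiazole.

The left side first. The reactant is an open chain at its reacting atoms, with no ring running through them. C2 is a carbonyl carbon: it holds O8 by a double bond, carries a benzyl group, and is bonded to N4. N4 bears a formal negative charge. Its neighbour N7 bears a formal positive charge and is triply bonded to C3. C3 carries a phenyl group directly and has no other substituent. The two formal charges cancel, and the molecule is neutral overall. The five-atom chain runs O8, C2, N4, N7, C3, and its two ends are the atoms joined by the new bond.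

Now the right side. The product is a neutral molecule with a five-membered ring and no formal charges on any atom. Going round the ring from oxygen: O8, C2, N4, N7, C3, then back to O8 through C3-O8. O8 is now bonded to two carbons, and the carbonyl group is gone. The two nitrogens are neighbours in the ring. In one Kekulé drawing of the ring, C2-O8 drops to a single bond and N4-C2 rises to a double bond. C3-N7 is triple on the left and double in that drawing.

All energies are electronic energies in the gas phase; both levels are run on one set of geometries, from B3LYP-D3(BJ)/def2-SVP; reaction energies are differences between the reactant and the product, each at its lowest located minimum. From B3LYP-D3(BJ)/def2-SVP to ωB97M-V/def2-TZVP this step's reaction energy goes from -32.2 kcal/mol to -41.3 kcal/mol: a shift of -9.1 kcal/mol. Among the 134 steps counted for this class, the shift has a median of -8.9 kcal/mol, eight of ten from -9.7 kcal/mol to -8.1 kcal/mol; among those counted, this step lies inside that span. For a further step of this class, the estimate of the reaction energy at ωB97M-V/def2-TZVP is the value at B3LYP-D3(BJ)/def2-SVP less 8.9 kcal/mol, allowing 0.8 kcal/mol, as far as that span reaches from the median; the margin tells how well the one level can stand in for the other in this class, not how accurate either is. On this step: -32.2 kcal/mol less 8.9 kcal/mol gives -41.1 kcal/mol; at ωB97M-V/def2-TZVP the calculation gives -41.3 kcal/mol; 0.2 kcal/mol apart, inside the margin.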